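`N/[CH:2]=[C:7](\N)[CH:6](O)[CH:5]=O`

Let me take this one slowly. I begin with the ring in which everything happens. Four carbon atoms make it up: C2, C7, C6 and C5. In the reactant `N/[CH:2]=[C:7](\N)[CH:6](O)[CH:5]=O` three of its sides are already bonds. C2 is joined to C7 by the double bond of the enamine. C7 is joined to C6, the carbon that bears the hydroxyl group. C6 is joined to C5, the carbon of the aldehyde group. The fourth side, from C5 back to C2, is open.

Now the product, `N[CH:2]([CH:5]=O)/[C:7](N)=[CH:6]\O`. The aldehyde group sits on C2 there. I read off what that demands. C5-C2 forms. C6-C5 breaks. C7-C2 drops to a single bond. C6-C7 rises to a double bond. So the formyl carbon walks from one end of a three-carbon chain to the other, and the double bond shifts the opposite way. C2 keeps its amino group, C7 keeps its own, C6 keeps its hydroxyl group. No hydrogen moves.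

What do I want to know? How high is the top of the path? Where in the course of the bond changes does the top lie? And does C5 let go of C6 while it takes hold of C2, or does one of the two events come ahead of the other?

I need conventions before any number. For the energies, what follows is electronic energy at B3LYP-D3(BJ)/def2-SVP in the gas phase wherever nothing else is named, with each barrier counted from the minimum at the reactant end of the path. For the bonds, the charges are IAO charges and the bond orders are of Wiberg's kind, in the IAO basis.

I walk from the reactant end. My eye is on C5 and its two partners, the old one and the new one. On the way up, at 23% of the stretch of the path in which the bonds change the electronic energy at B3LYP-D3(BJ)/def2-SVP in the gas phase is 24.6 kcal/mol above the minimum at the reactant end of the path, with C5-C2 at 2.24 Å (bond order 0.20), C6-C5 at 1.56 Å (0.91).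

Next I look for the place where C5 stands between C2 and C6. The two distances and the two bond orders are the things to compare there, and the reader can set them against the previous pair. The calculation gives a point where at 51% of that stretch the energy is 40.3 kcal/mol, with C5-C2 at 1.78 Å (bond order 0.65), C6-C5 at 1.75 Å (0.67).

Is this the top? In the calculation the transition state lies at 51% of the stretch of the path in which the bonds change.

That settles the place. Now the height. For the migration of the formyl group the calculation gives a barrier of 40.3 kcal/mol in electronic energy above the minimum at the reactant end of the path at B3LYP-D3(BJ)/def2-SVP in the gas phase. On the same geometries, the second treatment of the energy gives a barrier of 41.7 kcal/mol in electronic energy above the minimum at the reactant end of the path at ωB97M-V/def2-TZVP//B3LYP-D3(BJ)/def2-SVP in the gas phase.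

One question is left, the sequence of the two events at C5. The calculation follows each bond order over the whole stretch, and along the path C6-C5 lags behind C5-C2.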